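The forecaster could see the drawn structures and the bonds that change, but it could see no number of the calculation. The step on the page is `C/[N+:1]([CH2-:6])=[CH:7]\C.C[C:3](C)=[CH:2]CC#N>>C[N:1]1[CH2:6][C:3](C)(C)[C@@H:2](CC#N)[C@H:7]1C`. The step drawn here, read from left to right, is a 1,3-dipolar cycloaddition of an azomethine ylide to an alkene. Partner A is `[CH2-:6]/[N+:1](C)=[CH:7]/C`, which bears N1, C6 and C7, and partner B is `C[C:3](C)=[CH:2]CC#N`, which bears C2 and C3.

Start with the drawing. Partner A has a methyl group on N1 and another on C7, and C6 is a bare methylene end. Partner B has two methyl groups on C3 and a cyanomethyl group on C2, and the cyano group stands one methylene away from C2. C7-C2 and C6-C3 are the two bonds that form, and nothing in the drawing breaks. C2-C3 drops to a single bond, and so does C7-N1. The product is a ring of five atoms: N1, C6, C3, C2 and C7.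

The forecaster reasoned that two new carbon-carbon bonds with no bond lost should release a great deal of energy. It expected the transition state to sit early on the path with both forming bonds still long. The forecaster reasoned that the cyano group was too remote to help the double bond much. It thought the ylide carried no stabilizing group either. The forecaster argued that an unactivated alkene with two methyls on one reacting carbon should face a stiffer barrier than an electron-poor alkene would, yet one that should stay short of prohibitive. For the two contacts, the forecaster judged that C2 was the open end of the alkene. It expected the contact from C7 to C2 to be the shorter one. It expected C6 to have trouble reaching the doubly methylated C3, so that contact should be the longer one.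

Now the calculation. It locates a saddle point with a single imaginary frequency of 236i cm-1, and the path runs in one stage.

Take the contact to C2 next: the optimised structure has C7-C2 measuring 2.60 Å at the transition state. The forecast of 2.15 Å for C7-C2 proved 0.45 Å too short. The same structure has C6-C3 measuring 2.46 Å. The forecast of 2.40 Å for C6-C3 proved 0.06 Å too short, which counts as a hit. Side by side, C7-C2 at the transition state, 2.60 Å, is longer than C6-C3, 2.46 Å. The forecast that C7-C2 would be the shorter contact does not hold. The finished ring has C7-C2 measuring 1.57 Å at the product end of the path and C6-C3 measuring 1.56 Å.

Distances alone give only part of the story of the new ring. By bond order is meant the Wiberg bond order in the IAO basis, by charge the IAO charge, at B3LYP-D3(BJ)/def2-SVP. On that scale the forming bonds stand at C7-C2 with a bond order of 0.21 at the transition state and C6-C3 with a bond order of 0.24. Partner B has C2-C3 with a bond order of 1.61, and partner A has C7-N1 with a bond order of 1.34 and C6-N1 with a bond order of 1.32. C6-C3 and C7-C2 are about equally far along at the transition state. The two forming bonds have made 22% of their change in bond order on average at the transition state. As for the position of the saddle point on the path, the blind forecast that the transition state would be early holds: the transition state is early.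

That leaves the energy. Unless something else is named, an energy here is an electronic energy at ωB97X-D/def2-TZVP on geometries from B3LYP-D3(BJ)/def2-SVP in the gas phase and a barrier is counted from the complex of the two partners. Closing the ring comes with a reaction energy of -59.8 kcal/mol at ωB97X-D/def2-TZVP//B3LYP-D3(BJ)/def2-SVP in the gas phase, in electronic energy, between the minima at the two ends of the path. Getting the partners into shape has its price, and the electronic distortion energy of partner A at B3LYP-D3(BJ)/def2-SVP in the gas phase, 4.7 kcal/mol, is smaller than that of partner B, 8.5 kcal/mol. Against that price stands an electronic interaction energy of -19.0 kcal/mol between the two distorted partners at the transition state at B3LYP-D3(BJ)/def2-SVP in the gas phase. On the orbital side, the gap from the HOMO of partner B to the LUMO of partner A at B3LYP-D3(BJ)/def2-SVP, 7.2 eV, is larger than the gap from the HOMO of partner A to the LUMO of partner B at B3LYP-D3(BJ)/def2-SVP, 3.8 eV. As for charge, partner A has given up 0.15 e of charge at the transition state, and partner B has taken up 0.15 e of charge at the transition state. What remains is the climb itself, and the computed path has a barrier of 6.7 kcal/mol at ωB97X-D/def2-TZVP//B3LYP-D3(BJ)/def2-SVP in the gas phase, in electronic energy, above the complex of the two partners. The blind forecast of 15.0 kcal/mol for the barrier in electronic energy above the complex of the two partners at ωB97X-D/def2-TZVP//B3LYP-D3(BJ)/def2-SVP in the gas phase proved 8.3 kcal/mol too high.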